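`C[c:1]1[n:8][n:11][cH:4][n:6][n:5]1.C1CC1[CH:7]=[CH2:9]>>C[C@@:1]12[N:8]=[N:11][C@@H:4]([N:6]=[N:5]1)[CH2:9][C@H:7]2C1CC1`

`C[c:1]1[n:8][n:11][cH:4][n:6][n:5]1.CCS[CH:7]=[CH2:9]>>CCS[C@H:7]1[C@:1]2(C)[N:8]=[N:11][C@@H:4]([N:6]=[N:5]2)[CH2:9]1`

Taken from left to right as drawn, each of the two reactions is a Diels-Alder reaction of an azine with an alkene or allene.

The single change between the two structures is the group on C7: the cyclopropyl member carries a cyclopropyl ring there, bonded through one of its carbons, and the ethylthio member carries an ethylthio group, bonded through sulfur. The left-hand side of each reaction holds two separate molecules. One is the azine, a six-membered ring of C1, N8, N11, C4, N6 and N5, with a methyl group on C1 and a hydrogen on C4. The other is an alkene whose double bond C7-C9 joins C7, the carbon with the group, to the methylene carbon C9. The right-hand side holds one bicyclic molecule. It has two bonds that the left-hand side has not, C1-C7 and C4-C9, so C7-C9 now forms a two-carbon bridge between C1 and C4. C7-C9 drops to a single bond, as do C1-N5, C1-N8, N6-C4 and N11-C4, while N5-N6 and N8-N11 rise to double bonds. On both sides the changed group stands directly on C7, an atom whose bonds change; on the right-hand side, C7 is bonded to C1 and C9.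

Which member has the lower, that is the more negative, reaction energy is said only for differences above 1.0 kcal/mol; the reaction energies compared come from the single level B3LYP-D3(BJ)/def2-SVP, for the gas phase; right-hand side less left-hand side, taken between the separate, relaxed molecules of the two sides: that is either member's reaction energy; structures are not part of the comparison: reactants and products are those of B3LYP-D3(BJ)/def2-SVP, and so are the harmonic frequencies; in the free energies the temperature is 298.15 K and each molecule is an ideal gas at 1 atm; where two molecules become one, the free motion of two is traded for vibration in one, and the entropy so lost puts the reaction energy in free energy above the electronic one.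

In electronic energy, -22.2 kcal/mol is computed as the reaction energy of the cyclopropyl member, -20.9 kcal/mol as that of the ethylthio member, so that the cyclopropyl member lies 1.3 kcal/mol lower.

The cyclopropyl member has a reaction energy of -2.4 kcal/mol in free energy, the ethylthio member one of 0.0 kcal/mol, so that the cyclopropyl member lies 2.4 kcal/mol lower.

On paper, the ethylthio member's reaction forwards and the cyclopropyl member's backwards add up to an exchange, whose energy is the ethylthio member's reaction energy less the cyclopropyl member's.

From electronic energy to free energy, +19.8 kcal/mol is the shift of the cyclopropyl member's reaction energy and +20.9 kcal/mol that of the ethylthio member's; the difference between the two changes by 1.1 kcal/mol, from +1.3 kcal/mol to +2.4 kcal/mol.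

For 319 counted pairs from 277 reactions of the class, the median shift of a reaction energy is 18.9 kcal/mol in size, the median change of a difference 0.6 kcal/mol; eight in ten differences change by 1.1 kcal/mol or less; 233 pairs can be ranked in electronic energy, and in free energy the ranking is unchanged in 213, reversed in none and lost, as too close, in 20; this pair is one of the pairs counted for the class.

On a further pair from this class, take the difference in free energy to be its value in electronic energy: within 1.1 kcal/mol of that value eight times out of ten; in 213 of the 233 ranked pairs the lower member stays the same; one reaction energy alone shifts by 18.9 kcal/mol in the median, at least double the 0.6 kcal/mol of a difference; the counts compare one setting with the other and give no verdict on the harmonic treatment.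

The rule, applied to this pair, misses by 1.1 kcal/mol, within the 1.1 kcal/mol allowed; the ranking is the same both times: the cyclopropyl member lies lower in electronic energy and in free energy.

How often such an estimate holds was counted on some computed cases of the class; for further cases it may hold less often.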